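`C[C@@H:12]1/[C:7](=N/O)[CH2:2][NH:8]1>>C[CH:12]=[C:7]=NO.[NH:8]=[CH2:2]` is the first reaction, and `C=[C:5]([C:1](N)=O)[C:11](N)=[CH2:4]>>C=[C:5]=[C:11](N)[CH2:4][C:1](N)=O` is the second reaction. They share no molecule. Each starts from one molecule, and each is a single step.

What goes into the first reaction? The reactant is `C[C@@H:12]1/[C:7](=N/O)[CH2:2][NH:8]1`. It holds a ring of four atoms, three carbons and one nitrogen. Going round the ring, the atoms are C12, C7, C2 and N8. C12 carries a methyl group and one hydrogen. C7 carries a double bond to a nitrogen outside the ring, and that nitrogen carries a hydroxyl group. This group is an oxime. C2 is a methylene group, and N8 is an amine nitrogen with one hydrogen.

Which bonds change? Two ring bonds that share no atom are cut. C2-C7 breaks. C12-N8 breaks. The two other ring bonds stay and change their order: C12-C7 rises to a double bond, and N8-C2 rises to a double bond. No new link appears between atoms that were unbonded at the start. At the saddle point the reacting atoms form a ring of four atoms.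

What is there at the end that was not there at the start? Two molecules stand in place of one, and the ring is gone. `C[CH:12]=[C:7]=NO` keeps the methyl group and the nitrogen with its hydroxyl group; in it C7 holds two double bonds, one to C12 and one to that nitrogen. `[NH:8]=[CH2:2]` is an imine built from N8 and C2 with their hydrogens.

How high is the barrier of this ring opening, and how does it read in each kind of energy? All barriers here stand at ωB97M-V/def2-TZVP on geometries from B3LYP-D3(BJ)/def2-SVP in the gas phase; each barrier is counted from the minimum at the reactant end of the path. The frequencies at B3LYP-D3(BJ)/def2-SVP give the zero-point and thermal terms; the temperature is 298.15 K. The first reaction's barrier in kcal/mol: electronic energy 67.4; with zero-point energy 63.9; enthalpy 64.3; free energy (harmonic, 1 atm) 63.2; free energy (low modes after Grimme, 1 M) 63.2.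

What goes into the second reaction? The reactant is `C=[C:5]([C:1](N)=O)[C:11](N)=[CH2:4]`, an open chain with no ring. C5 and C11 are joined by a single bond, and each holds a double bond to a terminal methylene group; the methylene carbon on C11 is C4. C5 also carries a primary amide group, whose carbonyl carbon is C1. C11 also carries an amino group.

Which bonds change here? The amide group moves from one carbon to another. C1-C5 breaks. C1-C4 forms. Between the two ends of this shift, C11-C4 drops to a single bond, and C5-C11 rises to a double bond. At the saddle point the reacting atoms form a ring of four atoms.

What is new at the end? The product is `C=[C:5]=[C:11](N)[CH2:4][C:1](N)=O`, still one molecule with the same atoms. C5 now holds two double bonds, one to its unlabelled methylene group and one to C11. This unit of three carbons is an allene. C4 has become a saturated methylene group that stands between C11 and C1. The amino group remains on C11.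

The second reaction's barrier in kcal/mol: electronic energy 72.2; with zero-point energy 70.2; enthalpy 70.0; free energy (harmonic, 1 atm) 70.7; free energy (low modes after Grimme, 1 M) 70.4.

Where are the two alike, read off the drawings? In both, four atoms carry all the change, two single bonds and two changes of order in each. In both, a carbon ends with two double bonds side by side. Where are they unlike? One starts from a ring and the other from a chain. One cuts two bonds and makes none; the other cuts one and makes one. The groups differ too: a methyl group and an oxime here, an amide and an amino group there. On the count of molecules and on hydrogen, the first reaction's one reactant molecule ends as two molecules, the second reaction's stays one; in neither is a hydrogen among the atoms whose bonds form or break.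

What does zero-point energy do to each barrier? In the calculation, adding zero-point energy moves the first reaction's barrier by -3.5 kcal/mol and the second reaction's by -2.0 kcal/mol: the first reaction's step is the lower by 1.5 kcal/mol.

And the step from enthalpy to free energy? From enthalpy to free energy (harmonic, 1 atm) the second reaction's barrier shifts by +0.7 kcal/mol and the first reaction's by -1.1 kcal/mol; 1.8 kcal/mol lies between the two steps, and the higher one is the second reaction's.

How do the two zero-point steps stand among other computed reactions of their kinds? -3.5 kcal/mol is the first reaction's zero-point step; the 1,588 computed reactions in which one molecule ends as more have a median of -4.2 kcal/mol, with the first tenth at -6.1 kcal/mol and the last at -2.3 kcal/mol: it lies between the two tenths. Among the 5,363 computed reactions in which one molecule stays one the zero-point step has a median of -2.2 kcal/mol and its first and last tenth at -3.9 kcal/mol and -0.9 kcal/mol: the second reaction's, -2.0 kcal/mol, lies between these two tenths.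

Does the change of standard state touch either barrier? From 1 atm to 1 M neither free-energy barrier moves: in each reaction one species becomes one saddle point.

How do the two barriers stand to each other at the start and at the end of the five kinds of energy? For this pair, in electronic energy the second reaction's barrier is the higher by 4.8 kcal/mol, in free energy (low modes after Grimme, 1 M) by 7.2 kcal/mol: the gap has grown by 2.4 kcal/mol.

How often does a pair of this kind show the same order of zero-point steps? The zero-point step is the lower for the reaction whose molecule ends as more, as in 66 of 100 pairs of this kind.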